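`C=C[C:5](C(=O)OC)=[N+:8]=[N-:7].N#C[C:9](C#N)=[CH2:1]`

Five atoms make up the ring in which the bonds change, C5, N8, N7, C1 and C9, and the reaction as drawn is `C=C[C:5](C(=O)OC)=[N+:8]=[N-:7].N#C[C:9](C#N)=[CH2:1]>>C=C[C@@:5]1(C(=O)OC)[N:8]=[N:7][CH2:1][C:9]1(C#N)C#N`. One molecule is a diazo compound: C5 is the diazo carbon, doubly bonded to N8, which carries the formal plus charge, while the terminal nitrogen N7 carries the formal minus charge. On C5 sit a vinyl group and a methyl ester group. The other molecule is an alkene with two cyano groups on C9 and an unsubstituted methylene end, C1, joined to C9 by the double bond. The transition state is s-trans: the oxygen of the ester carbonyl lies on the side of its bond to C5 away from the double bond C5-N8. The new bond C5-C9 forms between the diazo carbon and the carbon with the cyano groups, and the new bond N7-C1 forms between the terminal nitrogen and the methylene carbon. C5-N8 drops to a single bond, and C9-C1 drops to a single bond. The product has a new five-membered ring and carries no formal charges. C5 now has four single bonds, to the vinyl group, the ester group, N8 and C9, and C9 has its two cyano groups beside C5 and C1.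

This reaction's class has a card (the numbers of one class's reactions, counted together), which rests on 30 reactions of our own computing; each is, as drawn, a 1,3-dipolar cycloaddition of a diazo compound to an alkene; all of them pair a diazo compound with 1,1-dicyanoethene, N-allylmaleimide, or a monosubstituted or 1,1-disubstituted alkene; where a reaction has more than one path, the card counts the one that bonds the substituted carbon of the alkene to the carbon end of the dipole. Electronic energies throughout, at ωB97M-V/def2-TZVP//B3LYP-D3(BJ)/def2-SVP in the gas phase; barriers are measured from the separated molecules. Half of the card's barriers lie under 14.1 kcal/mol, half over it; the middle eight tenths reach from 9.1 kcal/mol to 20.5 kcal/mol. For a member left out, the estimate by the others' median lies 3.9 kcal/mol from its calculated barrier on the mean; it comes within two kcal/mol for 30% of the members. Made without this reaction, the estimate is 14.0 kcal/mol. Computed for this reaction itself, the barrier is 14.4 kcal/mol. Held against the range that eight in ten of the card's barriers fill, this barrier lies inside it. The estimate stands 0.4 kcal/mol too low, which is smaller than the 3.9 kcal/mol that the card errs by on the mean. At the saddle point, C5-C9: between 2.26 Å and 2.42 Å in eight of ten of the card's reactions, 2.32 Å by the card's estimate, 2.63 Å in the calculation; N7-C1: between 1.92 Å and 2.17 Å in eight of ten of the card's reactions, 2.10 Å by the card's estimate, 1.79 Å in the calculation.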